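On the alkene `CCOC(=O)[CH:4]=[C:7](C)C`, C4 carries the ester group and one hydrogen, and its neighbour C7 carries two methyl groups. The other partner, `[N-:9]=[N+:2]=[O:1]`, is a short chain of three atoms with N9 at one end and O1 at the other. The whole step as drawn is `[N-:9]=[N+:2]=[O:1].CCOC(=O)[CH:4]=[C:7](C)C>>CCOC(=O)[C@H:4]1[N:9]=[N:2][O:1][C:7]1(C)C`.

The step drawn here, read from left to right, is a 1,3-dipolar cycloaddition of nitrous oxide to an alkene.

Reading the drawing, O1-C7 and N9-C4 are the two bonds that form. C7-C4 and O1-N2 each drop to a single bond. The product ring has five atoms: C4, N9, N2, O1 and C7.

What would a chemist make of this before any calculation? The forecaster reasoned that trading two pi bonds for two sigma bonds would normally pay. It reasoned that nitrous oxide would be very reluctant to bend and to give up its internal bonding. The forecaster reasoned that the ester group would help N9 bond to C4. It expected the two methyl groups on C7 to help too, but C7 should resist pyramidalising. The forecaster thought that the new ring would be a weak one, with two adjacent nitrogens and a bond from oxygen to nitrogen. It expected the alkene to lose its conjugation with the ester group as well. The forecaster concluded that these losses would eat into the gain from the new bonds.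

For the energies from here on, barriers are counted from the separated molecules; unless something else is named they are given in electronic energy, in the gas phase, at ωB97M-V/def2-TZVP//B3LYP-D3(BJ)/def2-SVP. The calculation arrives at a 28.4 kcal/mol barrier in electronic energy above the separated molecules at ωB97M-V/def2-TZVP//B3LYP-D3(BJ)/def2-SVP in the gas phase. The blind forecast of 28.0 kcal/mol for the barrier in electronic energy above the separated molecules at ωB97M-V/def2-TZVP//B3LYP-D3(BJ)/def2-SVP in the gas phase came out 0.4 kcal/mol too low, which counts as a hit.

Another count of the same climb comes out as a 32.1 kcal/mol barrier in electronic energy above the complex of the two partners at ωB97M-V/def2-TZVP//B3LYP-D3(BJ)/def2-SVP in the gas phase. The two zeros also lie apart at the geometry's own level. Counted from the complex of the two partners the barrier in electronic energy at B3LYP-D3(BJ)/def2-SVP in the gas phase is 5.1 kcal/mol higher than counted from the separated molecules. The depth of the complex is no sharp number here: in a double-zeta basis close partners borrow each other's basis functions, and that lowers both the complex and the transition state by a few kcal/mol against the separated molecules.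

Now the same structures, taken to other levels. With the saddle point and the minima on both sides kept as optimised at B3LYP-D3(BJ)/def2-SVP, the barrier in electronic energy above the separated molecules in the gas phase comes to 24.0 kcal/mol at B3LYP-D3(BJ)/def2-SVP, 22.1 kcal/mol at B3LYP-D3(BJ)/6-31G(d), 26.2 kcal/mol at M06-2X/6-31G(d), 24.5 kcal/mol at PBE0-D3(BJ)/def2-SVP and 28.4 kcal/mol at ωB97M-V/def2-TZVP. Taking these in turn, in electronic energy in the gas phase, the change from B3LYP-D3(BJ)/def2-SVP to B3LYP-D3(BJ)/6-31G(d)//B3LYP-D3(BJ)/def2-SVP lowers the barrier, counted from the separated molecules, by 1.9 kcal/mol. Next, in electronic energy in the gas phase, the change from B3LYP-D3(BJ)/def2-SVP to M06-2X/6-31G(d)//B3LYP-D3(BJ)/def2-SVP raises the barrier, counted from the separated molecules, by 2.2 kcal/mol. For the third, in electronic energy in the gas phase, the change from B3LYP-D3(BJ)/def2-SVP to PBE0-D3(BJ)/def2-SVP//B3LYP-D3(BJ)/def2-SVP moves the barrier, counted from the separated molecules, by 0.5 kcal/mol, which counts as about the same.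

Solvent comes last. Going from the gas phase to a conductor-like polarizable continuum model of acetonitrile at B3LYP-D3(BJ)/def2-SVP, in electronic energy, moves the barrier, counted from the separated molecules, by 0.6 kcal/mol, which counts as about the same, and going from the gas phase to the SMD (solvation model based on density) continuum model of acetonitrile at B3LYP-D3(BJ)/def2-SVP, in electronic energy, moves the barrier, counted from the separated molecules, by 0.9 kcal/mol, which counts as about the same. Going from the gas phase to a conductor-like polarizable continuum model of toluene at B3LYP-D3(BJ)/def2-SVP, in electronic energy, moves the barrier, counted from the separated molecules, by 0.3 kcal/mol, which counts as about the same, and going from the gas phase to the SMD (solvation model based on density) continuum model of toluene at B3LYP-D3(BJ)/def2-SVP, in electronic energy, moves the barrier, counted from the separated molecules, by 0.3 kcal/mol, which counts as about the same.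

That leaves where the step leads. The path shows a reaction energy in electronic energy between the minima at the two ends of the path at B3LYP-D3(BJ)/def2-SVP in the gas phase that comes to 2.6 kcal/mol. It also shows a reaction energy in electronic energy between the minima at the two ends of the path at ωB97M-V/def2-TZVP//B3LYP-D3(BJ)/def2-SVP in the gas phase that comes to -4.9 kcal/mol. The step has a reaction energy in electronic energy between the separate, relaxed molecules of the two sides at ωB97M-V/def2-TZVP//B3LYP-D3(BJ)/def2-SVP in the gas phase that comes to -9.2 kcal/mol. The blind forecast of -9.0 kcal/mol for the reaction energy in electronic energy between the separate, relaxed molecules of the two sides at ωB97M-V/def2-TZVP//B3LYP-D3(BJ)/def2-SVP in the gas phase came out 0.2 kcal/mol too high, which counts as a hit.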